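At the reactant end of the path, before any bond has started to change, the molecule is a cyclobutenone, `O=[C:5]1[CH:9]=[C:8](C2CC2)[C@@H:4]1F`: a four-membered carbon ring that holds a ketone carbon, a carbon-carbon double bond and a carbon bearing fluorine. The step as drawn runs `O=[C:5]1[CH:9]=[C:8](C2CC2)[C@@H:4]1F>>O=[C:5]=[CH:9]/[C:8](C1CC1)=[CH:4]\F`. As drawn, from left to right, this step is an electrocyclic ring opening of a cyclobutenone to a vinylketene.

The four ring atoms are C5, C9, C8 and C4, joined in that order, with the bond from C4 back to C5 closing the ring. C5 is the carbonyl carbon: it holds the oxygen by a double bond and bears no hydrogen. C9 carries one hydrogen and is joined to C8 by the double bond of the ring. C8 carries a cyclopropyl group, attached through one of its carbons. C4 is the saturated ring carbon; it carries one fluorine atom and one hydrogen, and it is a stereocentre as drawn. The fluorine therefore sits directly on one end of the bond that breaks, and the carbonyl group forms the other end of that bond. The cyclopropyl group stands on C8, the ring neighbour of C4.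

Reading across the arrow, C5-C4 breaks, and it is the one bond lost. No bond forms between atoms that are unbonded in the reactant. The other three changes are changes of bond order along the chain that remains. C5-C9 rises to a double bond, so C5 ends as the central carbon of a ketene, doubly bonded to both the oxygen and C9. C9-C8 drops to a single bond. C8-C4 rises to a double bond, so C4 ends as an alkene carbon that still bears its fluorine and its hydrogen.

The product, `O=[C:5]=[CH:9]/[C:8](C1CC1)=[CH:4]\F`, is the vinylketene: an open chain running C5, C9, C8, C4, with the ketene unit at one end and the fluorine-bearing alkene carbon at the other. C9 keeps its hydrogen, and the cyclopropyl group remains on C8 as a branch of the chain. The product is an isomer of the reactant, with the same atoms in a different bonding arrangement.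

Energies are electronic, at B3LYP-D3(BJ)/def2-SVP in the gas phase, counted from the minimum at the reactant end of the path; how far a bond has come means the share made of its change in Wiberg bond order between the path's two ends. 33.7 kcal/mol is the barrier, -3.1 kcal/mol the reaction energy. At the saddle point C5-C4 measures 2.10 Å (bond order 0.41). The breaking bond has come 58% of its way at the saddle point; the 632 steps of its class computed alike show a median of 59%, eight of ten between 56% and 63%: this step lies inside that span. Halved at the median of their reaction energies, -1.5 kcal/mol, these steps show a median of 58% at the saddle points of the half with the lower reaction energies and of 60% in the other half: in this class the bonds have come less far at the saddle points of the steps with the lower reaction energies; this step is of the half with the lower reaction energies. Beside two other classes computed alike, from the most downhill on, each with its median reaction energy and the median of how far the bonds have come at its saddle points: a 1,3-dipolar cycloaddition of an azomethine ylide to an alkyne, 123 steps: -67.2 kcal/mol, 21%; a [2+2] cycloaddition of a ketene with an alkene to a cyclobutanone, 53 steps: -28.4 kcal/mol, 41%; this step's class, 632 steps: -1.5 kcal/mol, 59%. A next step of this step's class has 4 points to allow for around the class's median: eight of ten or more of its steps keep within that; less far the lower that next step's reaction energy.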